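Notes to self on this one. Start at the reactant end of the path, where no bond has begun to change, with the step as drawn: `CCO[C@H:1]1[CH2:7][C:8](OC)=[N:5]1>>CCO/[CH:1]=[N:5]/[C:8](OC)=[CH2:7]`. The step drawn here, read from left to right, is a four-electron ring opening of a 1-azetine.

The reactant, `CCO[C@H:1]1[CH2:7][C:8](OC)=[N:5]1`, is a ring of four atoms: C1, C7, C8 and N5, in that order, with N5 closing back onto C1. As drawn, C7-C1, C7-C8 and N5-C1 are single bonds, and C8-N5 is the double bond of the ring.

Now atom by atom. C1 is the saturated ring carbon. It carries an ethoxy group through its oxygen and one hydrogen, and it is drawn with a defined configuration. C7 is a plain methylene, with two hydrogens and no other group. C8 carries a methoxy group and is the carbon end of the ring's double bond. N5 has no substituent and is bonded to ring atoms alone. So the two oxygen groups sit on C1 and C8, the two carbons flanking N5, and C7 bridges those same two carbons on the opposite side of the ring.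

The product, `[CH2:7]=[C:8](/[N:5]=[CH:1]/OCC)OC`, has no ring. It is an open chain whose backbone runs C1, N5, C8, C7. Reading across the arrow, C7-C1 breaks, and that is the one bond lost in this step. No new bond appears between atoms that were unconnected in the reactant. C7-C8 rises to a double bond. N5-C1 rises to a double bond. C8-N5 drops to a single bond. Every one of the four ring bonds therefore changes.

At the ends of the chain, C7 is now a methylene end, still with its two hydrogens, doubly bonded to C8. C8 still bears the methoxy group. C1 still bears the ethoxy group and its hydrogen, and with a double bond to N5 it is no longer a stereocentre. N5 stands inside the chain, and C8-N5 joins the two double bonds of the product. The ethoxy and methoxy groups come through unchanged, and no hydrogen moves.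

Energies are electronic, at B3LYP-D3(BJ)/def2-SVP in the gas phase, counted from the minimum at the reactant end of the path; how far a bond has come means the share made of its change in Wiberg bond order between the path's two ends. The barrier comes to 21.6 kcal/mol, the reaction energy to -9.1 kcal/mol. At the saddle point C7-C1 measures 2.10 Å (bond order 0.51). The breaking bond has come 49% of its way at the saddle point; the 284 steps of its class computed alike show a median of 46%, eight of ten between 44% and 50%: this step lies at the upper edge of that span, within a point of its end. These steps split at their median reaction energy, -6.2 kcal/mol: the more downhill half has its saddle points at a median of 45%, the other half at 47%: in this class the bonds have come less far at the saddle points of the more downhill steps; this step is of the more downhill half. The 87 classes computed alike, cut in three by their median reaction energies: in the most downhill third (-107.9 kcal/mol to -31.5 kcal/mol) the classes' saddle points lie at a median of 27%, in the middle third at 39%, in the third at the uphill end (-9.5 kcal/mol to +39.7 kcal/mol) at 51%; this step's class, at -6.2 kcal/mol, is of the last third; for related steps textbooks know this direction, the more downhill the earlier the saddle point, as the Hammond postulate. A next step of this step's class has 4 points to allow for around the class's median: eight of ten or more of its steps keep within that; less far the more downhill that next step is.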